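Look at what you have been given: `Fc1ccc([N:8]=[N+:6]=[N-:3])cc1.CN(C)C(=O)[C:4]#[N:2]>>CN(C)C(=O)[c:4]1[n:8](-c2ccc(F)cc2)[n:6][n:3][n:2]1`. Start with what sits on the reacting atoms. N8 carries an aromatic ring, and the fluorine stands on that ring opposite the carbon bonded to N8. Beside N8 lies N6, drawn with a formal plus charge, and N3 closes the chain with a formal minus charge. On the other molecule, C4 is triply bonded to N2 and carries the carbonyl carbon of the dimethylamide group. To keep the names short from here on, partner A is `[N-:3]=[N+:6]=[N:8]c1ccc(F)cc1`, which bears N3, N6 and N8, and partner B is `CN(C)C(=O)[C:4]#[N:2]`, which bears N2 and C4.

The step drawn here, read from left to right, is a 1,3-dipolar cycloaddition of an organic azide to a cyano group.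

What has to change? Two bonds form, N8-C4 and N3-N2. Nothing leaves: every atom of both molecules ends up in the product, which contains a five-membered ring. That leaves you with open questions. How long are the new bonds at the saddle point? Which of them has come further? Which partner gives electrons, and what does it cost to bend each one into shape?

Take the geometry to begin with. The saddle point has N8-C4 at 1.90 Å and N3-N2 at 2.08 Å at the transition state. At the other end of the path you meet N8-C4 measuring 1.36 Å at the product end of the path and N3-N2 measuring 1.35 Å.

How far has each bond come? You need a measure for that: bond orders are Wiberg bond orders in the IAO basis and charges are IAO charges, at B3LYP-D3(BJ)/def2-SVP. N8-C4 has made 33% of its change in bond order at the transition state, and N3-N2 has made 29% of its change in bond order. At the transition state, N8-C4 and N3-N2 are about equally far along, with a synchronicity of 0.93 at the transition state. Now the old bonds of the two reacting units: the saddle point has a C4-N2 bond order of 2.43 at the transition state and an N6-N3 bond order of 2.13.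

Where between reactant and product does this point lie? The two forming bonds have made 31% of their change in bond order on average, and the transition state is early. How many stages are there? The path runs in one stage.

Which way do the electrons go? Partner A has given up 0.07 e of charge at the transition state, and partner B has taken up 0.07 e of charge at the transition state. Turn to the frontier orbitals: the gap from the HOMO of partner B to the LUMO of partner A at B3LYP-D3(BJ)/def2-SVP, 6.3 eV, is larger than the gap from the HOMO of partner A to the LUMO of partner B at B3LYP-D3(BJ)/def2-SVP, 4.9 eV.

How high is the climb? Energies need a convention, and here it is: unless something else is named, an energy here is an electronic energy at ωB97M-V/def2-TZVP on geometries from B3LYP-D3(BJ)/def2-SVP in the gas phase and a barrier is counted from the separated molecules. For this step the calculation gives a barrier of 21.5 kcal/mol in electronic energy above the separated molecules at ωB97M-V/def2-TZVP//B3LYP-D3(BJ)/def2-SVP in the gas phase.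

What does bending the partners cost? In the calculation, the 25.7 kcal/mol of electronic energy to distort partner A, the 8.4 kcal/mol of electronic energy to distort partner B and the electronic interaction energy of -17.4 kcal/mol between them add up to the barrier of 16.7 kcal/mol in electronic energy above the separated molecules at B3LYP-D3(BJ)/def2-SVP in the gas phase. Compare the two partners directly: the electronic distortion energy of partner B at B3LYP-D3(BJ)/def2-SVP in the gas phase, 8.4 kcal/mol, is smaller than that of partner A, 25.7 kcal/mol.

Where does the step end? You arrive at a reaction energy of -32.8 kcal/mol in electronic energy between the separate, relaxed molecules of the two sides at ωB97M-V/def2-TZVP//B3LYP-D3(BJ)/def2-SVP in the gas phase.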